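`C/[CH:6]=[N+:4](/C)[O-:8].CCC[C:2]#[N:1]`

A methyl group and a hydrogen sit on C6, a methyl group and O8 sit on N4, and a propyl chain sits on C2, in the step drawn as `C/[CH:6]=[N+:4](/C)[O-:8].CCC[C:2]#[N:1]>>CCC[C:2]1=[N:1][C@@H:6](C)[N:4](C)[O:8]1`.

The step drawn here, read from left to right, is a 1,3-dipolar cycloaddition of a nitrone to a nitrile.

What is each molecule on the left? The nitrone `C/[CH:6]=[N+:4](/C)[O-:8]` has C6 double-bonded to N4; N4 carries the formal positive charge, and O8, bonded to N4 alone, carries the formal negative charge. The nitrile `CCC[C:2]#[N:1]` has C2 triple-bonded to N1, and N1 bears no further group.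

What stands on the right? The product `CCC[C:2]1=[N:1][C@@H:6](C)[N:4](C)[O:8]1` is a single molecule, a five-membered ring of C2, N1, C6, N4 and O8, with no formal charges. In this ring C6 is a stereocentre, drawn as one configuration.

Which bonds are new? C6-N1 forms and O8-C2 forms: two new bonds, which join the carbon and oxygen ends of the nitrone to the two atoms of the cyano group.

Which bonds are gone? None of the drawn links between atoms is gone. C6-N4 drops to a single bond, and N1-C2 drops to a double bond, the one double bond of the ring.

The geometries come from B3LYP-D3(BJ)/def2-SVP and stay the same at both levels; the energies are electronic, in the gas phase; reaction energies are differences between the separate, relaxed molecules of the two sides.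

For this step the calculation gives a reaction energy of -26.0 kcal/mol at B3LYP-D3(BJ)/def2-SVP and of -18.0 kcal/mol at B3LYP-D3(BJ)/def2-TZVP; the shift is +8.0 kcal/mol.

Among the 67 steps counted for this class, the median shift is +7.3 kcal/mol and eight of ten fall between +6.0 kcal/mol and +8.2 kcal/mol; this step is among those counted and lies inside that span.

Given a further step of the class, add 7.3 kcal/mol to its reaction energy at B3LYP-D3(BJ)/def2-SVP to estimate the one at B3LYP-D3(BJ)/def2-TZVP, allowing 1.3 kcal/mol, that span's farthest reach from its median; that margin is on the change of level alone.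

Applied to this step, the rule turns -26.0 kcal/mol into -18.7 kcal/mol (plus 7.3 kcal/mol), against -18.0 kcal/mol at B3LYP-D3(BJ)/def2-TZVP; 0.7 kcal/mol apart, inside the margin.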